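`Fc1cccc([C:1]#[N+:3][O-:5])c1.FC(F)(F)[C:4]#[CH:9]`

The ring to watch has five atoms, C1, N3, O5, C4 and C9, three from one molecule and two from the other: `Fc1cccc([C:1]#[N+:3][O-:5])c1.FC(F)(F)[C:4]#[CH:9]>>Fc1cccc(-[c:1]2[n:3][o:5][c:4](C(F)(F)F)[cH:9]2)c1`. The three-atom piece belongs to an aryl nitrile oxide. C1 is triple-bonded to N3, N3 carries the formal plus charge and is single-bonded to O5, and O5 carries the formal minus charge. C1 bears a phenyl ring directly, and that ring has one fluorine at the meta position. The two-atom piece belongs to a small alkyne, with C4 triple-bonded to C9. C9 is the terminal carbon and bears one hydrogen, while C4 bears the trifluoromethyl group, so three fluorines stand one carbon away from C4. Two bonds form in this step. C1-C9 forms between the carbon end of the nitrile oxide and the terminal alkyne carbon, and O5-C4 forms between the oxygen end and the substituted alkyne carbon. C1-N3 goes from a triple bond to a double bond, and C9-C4 goes from a triple bond to a double bond. The product is an isoxazole with no formal charges: C1 bears the aryl group, C4 the trifluoromethyl group and C9 its hydrogen. The numbers of 42 reactions of our own computing, each, as drawn, a 1,3-dipolar cycloaddition of a nitrile oxide to an alkyne, stand together on a card (a summary in numbers, counted over reactions of one class) of this reaction's class; these reactions all pair a nitrile oxide with a terminal alkyne; the card takes, of each reaction, the path that bonds the substituted carbon of the alkyne to the oxygen end of the dipole. Energies are electronic energies at ωB97M-V/def2-TZVP//B3LYP-D3(BJ)/def2-SVP in the gas phase; a barrier counts from the separated molecules. The card's barriers: median 11.2 kcal/mol; eight in ten from 8.6 kcal/mol to 14.7 kcal/mol. For a member left out, the estimate by the others' median lies 2.3 kcal/mol from its calculated barrier on the mean; it comes within two kcal/mol for 50% of the members. For this reaction the estimate, the median of the other members, is 11.1 kcal/mol. Computed for this reaction itself, the barrier is 12.8 kcal/mol. This barrier lies inside the span in which eight of ten of the card's barriers lie. Estimate and calculation lie 1.7 kcal/mol apart, the estimate too low; on the mean the card errs by 2.3 kcal/mol, so this miss is the smaller. At the saddle point, eight of ten of the card's reactions show C1-C9 at 2.10 Å to 2.21 Å; estimate 2.16 Å, calculation 2.23 Å; eight of ten of the card's reactions show O5-C4 at 2.39 Å to 3.02 Å; estimate 2.68 Å, calculation 2.30 Å.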